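`FC(F)[C:2]1=[CH:7][C:6](=[O:5])[C:4](=[O:3])[O:10]1>>FC(F)[C:2]([CH:7]=[C:6]=[O:5])=[O:10].[C-:4]#[O+:3]`

`FC(F)(F)O[C:2]1=[CH:7][C:6](=[O:5])[C:4](=[O:3])[O:10]1>>FC(F)(F)O[C:2]([CH:7]=[C:6]=[O:5])=[O:10].[C-:4]#[O+:3]`

Read from left to right, both reactions drawn here are of one class: each is a loss of carbon monoxide from a furan-2,3-dione to an alpha-oxoketene.

The single change between the two structures is the group on C2: the difluoromethyl member carries a difluoromethyl group there, bound through its carbon, and the trifluoromethoxy member carries a trifluoromethoxy group, bound through its oxygen. The reactant of each member is a five-membered ring built from O10, C2, C7, C6 and C4. O10 is the ring oxygen, joined to C2 and to C4; C2 and C7 share the ring's double bond; C7 bears the one ring hydrogen; C6 and C4 are adjacent carbonyl carbons, with O5 on C6 and O3 on C4. In both members two bonds break, O10-C4 and C4-C6, and no bond forms between atoms that were separate. C4 departs with O3 as carbon monoxide, and the ring is open. O10-C2 rises to a double bond, C7-C2 drops to a single bond, C6-C7 rises to a double bond, and C4-O3 rises to a triple bond. The changed group is on neither breaking bond: C2 is next to O10, one end of O10-C4, and it keeps the group throughout. The organic product of each member is an open chain in which C2 is a carbonyl carbon holding the group, joined through C7 to the ketene carbon C6 with O5.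

The barriers are told in electronic energy, in the gas phase; a gap is called only where it is larger than 1.0 kcal/mol; both members' barriers are counted from the reactant at its lowest located minimum; each structure is the one optimised at B3LYP-D3(BJ)/def2-SVP, whatever the level of its energy. The difluoromethyl member's barrier stands at 23.9 kcal/mol and the trifluoromethoxy member's at 15.8 kcal/mol at B3LYP-D3(BJ)/def2-SVP; between the two lies a gap of 8.1 kcal/mol, the trifluoromethoxy member being the lower. The barriers at B3LYP-D3(BJ)/def2-TZVP are 20.4 kcal/mol for the difluoromethyl member and 12.2 kcal/mol for the trifluoromethoxy member; the gap is 8.2 kcal/mol, and the lower barrier is the trifluoromethoxy member's. The change from B3LYP-D3(BJ)/def2-SVP to B3LYP-D3(BJ)/def2-TZVP moves the difluoromethyl member's barrier by -3.5 kcal/mol and the trifluoromethoxy member's by -3.6 kcal/mol; the gap, the trifluoromethoxy member's barrier less the difluoromethyl member's, goes from -8.1 kcal/mol to -8.2 kcal/mol: a move of 0.1 kcal/mol. Across 345 counted pairs of 238 reactions in this class, 3.4 kcal/mol is the median size of a barrier's move and 0.2 kcal/mol that of a gap's; eight of ten gaps move by 0.7 kcal/mol or less; 196 of the pairs have a gap that is called at B3LYP-D3(BJ)/def2-SVP: at B3LYP-D3(BJ)/def2-TZVP the order is kept in 179 of these, turned round in none and too close to call in 17; this pair is one of those counted. Turning to a further pair of the class, the gap at B3LYP-D3(BJ)/def2-TZVP is estimated as the gap at B3LYP-D3(BJ)/def2-SVP, plus or minus 0.7 kcal/mol in eight cases of ten; the barriers themselves move at least twice as far: 3.4 kcal/mol in the median against 0.2 kcal/mol; these numbers leave aside how near either level comes to the truth. This pair's own move of the gap, 0.1 kcal/mol, lies within the 0.7 kcal/mol of eight in ten; the pair's order holds: the trifluoromethoxy member has the lower barrier at B3LYP-D3(BJ)/def2-SVP and at B3LYP-D3(BJ)/def2-TZVP.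

How often such an estimate holds was counted on some computed cases of the class; for further cases it may hold less often.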